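The step as drawn, `C1CC([C:3](=[CH2:1])/[CH:5]=[CH:4]\[CH:8]=[CH:9]/[CH3:6])C1>>C1CC(/[C:3]([CH3:1])=[CH:5]/[CH:4]=[CH:8]\[CH:9]=[CH2:6])C1`, puts the cyclobutyl ring on C3, right beside the methylene end C1. The other reacting carbon, C6, is a methyl group on C9, and the chain C3, C5, C4, C8, C9 lies between the two ends. The bond H6-C6 breaks and the bond H6-C1 forms. C3-C1, C4-C5 and C9-C8 drop to single bonds, while C5-C3, C8-C4 and C6-C9 rise to double bonds.

As drawn, from left to right, this step is a [1,7]-sigmatropic hydrogen shift.

What must be known first is the height of the climb, and what could be argued from the drawing alone? The forecaster reasoned that the chain would have to curl into a helix for H6 to bridge its two ends. It argued that the two cis double bonds should hold those ends reasonably close. It expected the cost to come from the twist and from a partial loss of conjugation at the transition state. The forecaster judged that the cyclobutyl group should be a spectator. For the two ends of the step, it reasoned that the length of conjugation should stay the same. It expected the net change to be small and slightly downhill.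

A barrier means nothing until its terms are fixed: energies are given in electronic energy at ωB97M-V/def2-TZVP//B3LYP-D3(BJ)/def2-SVP in the gas phase, unless something else is named, and a barrier is counted from the reactant at its lowest located minimum. On those terms the calculation arrives at a 26.9 kcal/mol barrier in electronic energy above the reactant at its lowest located minimum at ωB97M-V/def2-TZVP//B3LYP-D3(BJ)/def2-SVP in the gas phase. The blind forecast of 23.0 kcal/mol for the barrier in electronic energy above the reactant at its lowest located minimum at ωB97M-V/def2-TZVP//B3LYP-D3(BJ)/def2-SVP in the gas phase was 3.9 kcal/mol too low.

Is that bare figure the one to quote? What do the vibrations contribute? Going from electronic energy to electronic energy with zero-point energy at B3LYP-D3(BJ)/def2-SVP in the gas phase lowers the barrier, counted from the reactant at its lowest located minimum, by 2.3 kcal/mol. With zero-point energy included, the climb stands at a 24.6 kcal/mol barrier in electronic energy with zero-point energy above the reactant at its lowest located minimum at ωB97M-V/def2-TZVP//B3LYP-D3(BJ)/def2-SVP in the gas phase.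

And with heat included? Going from electronic energy to enthalpy at B3LYP-D3(BJ)/def2-SVP in the gas phase lowers the barrier, counted from the reactant at its lowest located minimum, by 3.3 kcal/mol. The enthalpy figure is a 23.6 kcal/mol barrier in enthalpy above the reactant at its lowest located minimum at ωB97M-V/def2-TZVP//B3LYP-D3(BJ)/def2-SVP in the gas phase.

The free energy of activation is the difference in Gibbs free energy between the transition state and the reactant, the quantity that enters the rate of a step. Here it comes to a 26.5 kcal/mol barrier in free energy (harmonic, 1 atm) above the reactant at its lowest located minimum at ωB97M-V/def2-TZVP//B3LYP-D3(BJ)/def2-SVP in the gas phase. Going from electronic energy to free energy (harmonic, 1 atm) at B3LYP-D3(BJ)/def2-SVP in the gas phase moves the barrier, counted from the reactant at its lowest located minimum, by 0.4 kcal/mol, which counts as about the same.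

How much hangs on the low modes? The answer is a 26.0 kcal/mol barrier in free energy (low modes after Grimme, 1 atm) above the reactant at its lowest located minimum at ωB97M-V/def2-TZVP//B3LYP-D3(BJ)/def2-SVP in the gas phase. Going from electronic energy to free energy (low modes after Grimme, 1 atm) at B3LYP-D3(BJ)/def2-SVP in the gas phase moves the barrier, counted from the reactant at its lowest located minimum, by 0.9 kcal/mol, which counts as about the same.

And the standard state? The two treatments then stand at a 26.5 kcal/mol barrier in free energy (harmonic, 1 M) above the reactant at its lowest located minimum at ωB97M-V/def2-TZVP//B3LYP-D3(BJ)/def2-SVP in the gas phase and a 26.0 kcal/mol barrier in free energy (low modes after Grimme, 1 M) above the reactant at its lowest located minimum at ωB97M-V/def2-TZVP//B3LYP-D3(BJ)/def2-SVP in the gas phase.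

Where does the step lead? The path ends with a reaction energy of 0.7 kcal/mol in electronic energy between the minima at the two ends of the path at ωB97M-V/def2-TZVP//B3LYP-D3(BJ)/def2-SVP in the gas phase. The same minima show a reaction energy of 0.0 kcal/mol in electronic energy between the minima at the two ends of the path at B3LYP-D3(BJ)/def2-SVP in the gas phase. The calculation also has a reaction energy of -2.7 kcal/mol in electronic energy between the separate, relaxed molecules of the two sides at ωB97M-V/def2-TZVP//B3LYP-D3(BJ)/def2-SVP in the gas phase. The blind forecast of -1.5 kcal/mol for the reaction energy in electronic energy between the separate, relaxed molecules of the two sides at ωB97M-V/def2-TZVP//B3LYP-D3(BJ)/def2-SVP in the gas phase was 1.2 kcal/mol too high, which counts as a hit.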